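`[CH:7]#[N+:1][NH-:8].C[C:6]#[C:4]c1ccccn1`

Take nothing on trust, the drawing included. The terminal carbon C7 carries one hydrogen and is drawn triple to N1, which bears a formal positive charge; N8, next to N1, bears a hydrogen and a formal negative charge. In the other partner, C6 carries a methyl group and C4 carries a pyridine ring, attached through the ring carbon next to the ring nitrogen. C4 and C6 are joined by a triple bond. The step as drawn is `[CH:7]#[N+:1][NH-:8].C[C:6]#[C:4]c1ccccn1>>C[c:6]1[nH:8][n:1][cH:7][c:4]1-c1ccccn1`.

The step drawn here, read from left to right, is a 1,3-dipolar cycloaddition of a nitrile imine to an alkyne.

Two bonds form, C7-C4 and N8-C6. N1 gains no new partner: it stays bonded to C7 and N8. Check the groups on the right-hand side atom by atom: the methyl group is still on C6, the pyridine ring is still on C4, and C7 and N8 each keep their hydrogen. The product holds a five-membered ring with two adjacent nitrogen atoms and the pyridine ring as a substituent. C7-N1 and C4-C6, both drawn triple on the left, are ring bonds on the right. The drawing stops there: it gives no height and no position for the top of the climb, and for those the calculation has to speak.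

What follows is electronic energy at B3LYP-D3(BJ)/def2-SVP in the gas phase, with each barrier counted from the complex of the two partners, wherever nothing else is named. The bond orders are of Wiberg's kind, in the IAO basis and the charges are IAO charges.

How high is the climb? The calculation arrives at a barrier that comes to 17.1 kcal/mol above the complex of the two partners, in electronic energy at B3LYP-D3(BJ)/def2-SVP in the gas phase. Beside it stands a barrier that comes to 16.5 kcal/mol above the complex of the two partners, in electronic energy at ωB97M-V/def2-TZVP//B3LYP-D3(BJ)/def2-SVP in the gas phase.

Where on the path does the transition state lie? 20% of the stretch of the path in which the bonds change lies before the transition state. How far have the two forming bonds come by then, in bond order? The two forming bonds have made 15% of their change in bond order at the transition state, on average: by that measure (under 40% early, over 60% late) it is early; where it lies on the way, in per cent of the stretch, is another measure. How far apart do C7 and C4 stand at that point of the path, and N8 and C6? The point at 20% of the stretch of the path in which the bonds change has an electronic energy at B3LYP-D3(BJ)/def2-SVP in the gas phase of 17.1 kcal/mol above the complex of the two partners, with 2.30 Å for C7-C4 (bond order 0.22), 2.49 Å for N8-C6 (0.18).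

Further along, what bond orders have C7-C4 and N8-C6 reached? The point at 52% of that stretch has an energy of -2.5 kcal/mol, with 1.83 Å for C7-C4 (bond order 0.75), 2.16 Å for N8-C6 (0.58). The path goes on beyond the point at 52% of that stretch: the energy there is still 95.4 kcal/mol above the minimum at the product end of the path. The step carries a -97.9 kcal/mol reaction energy between the minima at the two ends of the path, in electronic energy at B3LYP-D3(BJ)/def2-SVP in the gas phase.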